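The bonds to be made and broken are read from the drawn reaction, `[CH:4]#[N+:8][CH2-:6].COCC[C:2]#[CH:3]>>COCC[C:2]1=[CH:3][CH:4]=[N:8][CH2:6]1`. The step drawn here, read from left to right, is a 1,3-dipolar cycloaddition of a nitrile ylide to an alkyne. On the left stand the ylide `[CH:4]#[N+:8][CH2-:6]` and the alkyne `[CH:3]#[C:2]CCOC`; on the right stands one neutral molecule, `COCC[C:2]1=[CH:3][CH:4]=[N:8][CH2:6]1`, a five-membered ring with one nitrogen. Two bonds are new in the product: C4-C3 and C6-C2. No pair of atoms bonded on the left is unbonded on the right. In the ylide, C4 carries one hydrogen and a triple bond to the positively charged N8, and C6 is a methylene end with the formal negative charge. In the alkyne, C3 carries one hydrogen and C2 carries a methoxyethyl chain. The C3-C2 triple bond of the alkyne is a double bond in the product. The carbon-nitrogen triple bond at C4 is a double bond there too, and both formal charges are gone. A reaction energy is the difference between the separate, relaxed molecules of the two sides; the geometries come from B3LYP-D3(BJ)/def2-SVP and stay the same at both levels; all energies are electronic energies in the gas phase. From B3LYP/def2-SVP to B3LYP-D3(BJ)/def2-SVP this step's reaction energy goes from -87.8 kcal/mol to -93.7 kcal/mol; that is a shift of -5.9 kcal/mol. Over 296 counted steps of this class, the shift has its median at -7.3 kcal/mol; -9.4 kcal/mol to -5.8 kcal/mol holds eight of ten; this step is among those counted and lies inside that span. For a further step in this class, the class's rule gives its reaction energy at B3LYP-D3(BJ)/def2-SVP as the one at B3LYP/def2-SVP less 7.3 kcal/mol, usually to within 2.1 kcal/mol, as far as that span reaches from the median; the margin is on the shift between the two levels alone, not on how accurate either level is. This step by the rule: -87.8 kcal/mol less 7.3 kcal/mol comes to -95.1 kcal/mol, against -93.7 kcal/mol at B3LYP-D3(BJ)/def2-SVP; the difference, 1.4 kcal/mol, is inside the margin.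

How often such an estimate holds was counted on some computed cases of the class; for further cases it may hold less often.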